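`CC(C)O[C:7](=[O:5])[CH:8]=[C:3]=[O:10].CCO[C:4]#[CH:9]`

Notes to self, read the structures before anything else. C7 bears an isopropoxy group and a double bond to O5. Its other neighbour is C8, a carbon with one hydrogen, double-bonded to C3, the ketene carbon that carries O10. In the other partner the ethoxy group sits on C4, and C9 is the alkyne end with one hydrogen.

The step as drawn: `CC(C)O[C:7](=[O:5])[CH:8]=[C:3]=[O:10].CCO[C:4]#[CH:9]>>CCO[c:4]1[o:5][c:7](OC(C)C)[cH:8][c:3](=[O:10])[cH:9]1`.

As drawn, from left to right, this step is a [4+2] cycloaddition of an alpha-oxoketene with an alkyne to a 4H-pyran-4-one.

Two bonds form: O5-C4 and C3-C9. The product is a six-membered ring.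

What to expect from this alone? The forecaster judged the unit from O5 to C3 to be strongly electron-poor. It reasoned that the two carbonyl groups would make C3 the electrophilic site. The ethoxy alkyne should be electron-rich, with C9 as its nucleophilic end. The forecaster argued that the ketene would offer a low-lying in-plane pi system. That match should keep the barrier low. For the overall energy, the forecaster expected a strongly negative value because a cumulene and a triple bond would be traded for two sigma bonds and a conjugated ring. It reasoned that using up the high-energy ketene unit should add to the release.

From here on, the level is ωB97M-V/def2-TZVP//B3LYP-D3(BJ)/def2-SVP in the gas phase and the energies are given in electronic energy, unless something else is named; a barrier is counted from the separated molecules.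

The calculation finds a barrier of 9.9 kcal/mol in electronic energy above the separated molecules at ωB97M-V/def2-TZVP//B3LYP-D3(BJ)/def2-SVP in the gas phase. On the height of the climb, the blind forecast of 12.0 kcal/mol for the barrier in electronic energy above the separated molecules at ωB97M-V/def2-TZVP//B3LYP-D3(BJ)/def2-SVP in the gas phase came out 2.1 kcal/mol too high.

Now the same saddle point in the other kinds of energy, starting from that bare electronic number. With zero-point energy included, the step has a barrier of 10.6 kcal/mol in electronic energy with zero-point energy above the separated molecules at ωB97M-V/def2-TZVP//B3LYP-D3(BJ)/def2-SVP in the gas phase. Going from electronic energy to electronic energy with zero-point energy at B3LYP-D3(BJ)/def2-SVP in the gas phase moves the barrier, counted from the separated molecules, by 0.7 kcal/mol, which counts as about the same.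

The enthalpy of activation is the electronic energy difference plus the zero-point energy and the thermal energy of vibrations, rotations and translations, with the pressure-volume term on top. For enthalpy the step has a barrier of 10.3 kcal/mol in enthalpy above the separated molecules at ωB97M-V/def2-TZVP//B3LYP-D3(BJ)/def2-SVP in the gas phase.

Free energy is the next kind, and it gives a barrier of 22.9 kcal/mol in free energy (harmonic, 1 atm) above the separated molecules at ωB97M-V/def2-TZVP//B3LYP-D3(BJ)/def2-SVP in the gas phase. Going from electronic energy to free energy (harmonic, 1 atm) at B3LYP-D3(BJ)/def2-SVP in the gas phase raises the barrier, counted from the separated molecules, by 13.0 kcal/mol. Treating the low modes after Grimme brings a barrier of 23.9 kcal/mol in free energy (low modes after Grimme, 1 atm) above the separated molecules at ωB97M-V/def2-TZVP//B3LYP-D3(BJ)/def2-SVP in the gas phase. The other standard state, with that same treatment, brings a barrier of 22.0 kcal/mol in free energy (low modes after Grimme, 1 M) above the separated molecules at ωB97M-V/def2-TZVP//B3LYP-D3(BJ)/def2-SVP in the gas phase. The harmonic counterpart at that standard state is a barrier of 21.0 kcal/mol in free energy (harmonic, 1 M) above the separated molecules at ωB97M-V/def2-TZVP//B3LYP-D3(BJ)/def2-SVP in the gas phase.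

Where does the step lead? The path ends with a reaction energy in electronic energy between the minima at the two ends of the path at ωB97M-V/def2-TZVP//B3LYP-D3(BJ)/def2-SVP in the gas phase that comes to -48.0 kcal/mol. Next comes a reaction energy in electronic energy between the minima at the two ends of the path at B3LYP-D3(BJ)/def2-SVP in the gas phase that comes to -51.2 kcal/mol. The calculation also has a reaction energy in electronic energy between the separate, relaxed molecules of the two sides at ωB97M-V/def2-TZVP//B3LYP-D3(BJ)/def2-SVP in the gas phase that comes to -54.4 kcal/mol. The blind forecast of -55.0 kcal/mol for the reaction energy in electronic energy between the separate, relaxed molecules of the two sides at ωB97M-V/def2-TZVP//B3LYP-D3(BJ)/def2-SVP in the gas phase came out 0.6 kcal/mol too low, which counts as a hit.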